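`C1C[C:7](=[O+:6][O-:9])C1.CC(C)(CC#N)[SH:8]`

Two new bonds, C7-S8 and O9-H8, and one lost bond, S8-H8, separate the two sides of `C1C[C:7](=[O+:6][O-:9])C1.CC(C)(CC#N)[SH:8]>>CC(C)(CC#N)[S:8][C:7]1([O:6][OH:9])CCC1`. As drawn, from left to right, this step is an addition of the S-H bond of a single thiol molecule across a carbonyl oxide, computed in the gas phase. The left side holds two molecules, each neutral overall. One is the carbonyl oxide `[O-:9][O+:6]=[C:7]1CCC1`, in which C7 is a member of a four-membered carbocycle and is doubly bonded to O6; O6 is drawn with a formal positive charge, and the terminal O9 with a formal negative charge. The other is the thiol `CC(C)([SH:8])CC#N`, whose sulfur S8 stands on a tertiary carbon and bears H8; a methylene group links that tertiary carbon to the cyano group. The right side holds one molecule, `CC(C)(CC#N)[S:8][C:7]1([O:6][OH:9])CCC1`. The two new bonds lie at opposite ends of the three-atom unit C7, O6, O9: sulfur is attached at the carbon end and hydrogen at the oxygen end. C7-O6 drops to a single bond, and C7 becomes a saturated ring carbon bearing both S8 and O6. The former thiol sulfur is now a sulfide sulfur, with carbon on each side. O9 bears the former H8, which gives a hydroperoxide group on C7. The formal charges drawn on O6 and O9 are absent from the product. Each reaction energy is the difference between the separate, relaxed molecules of the two sides: what the product side has, less what the reactant side has; the class is one in which two molecules become one; the geometries, the harmonic frequencies and the energies all come from one level, B3LYP-D3(BJ)/def2-SVP in the gas phase; for the free energies every species is an ideal gas at 1 atm and 298.15 K; the entropy term is minus the temperature times the change of entropy, product side less reactant side, a plus sign for entropy lost. In electronic energy the reaction energy is -48.6 kcal/mol, in free energy -29.6 kcal/mol: this step's correction comes to +19.0 kcal/mol. Two molecules end as one, so free motion has turned into vibration: the entropy term alone comes to +14.8 kcal/mol; the rest of the correction, +4.2 kcal/mol, is zero-point energy and thermal enthalpy. Class aside, over 30,148 computed steps in which two molecules become one, none larger than 28 non-hydrogen atoms, the median correction is +18.1 kcal/mol, four in five from +16.0 kcal/mol to +19.8 kcal/mol; for a similar step of a class not counted here the rule by the count of molecules says: add 18.1 kcal/mol to its electronic reaction energy; margin 2.1 kcal/mol. That margin comes from the classes counted, most of them cycloadditions, and does not hold for every class: many steps that join two molecules add only about 15 kcal/mol. Narrowed to this class (92 counted steps) the median correction is +17.8 kcal/mol and four in five fall between +17.0 kcal/mol and +19.1 kcal/mol; this step's own correction lies inside that range. To estimate the reaction energy in free energy of a further step of this class, add 17.8 kcal/mol to its electronic reaction energy and allow a margin of 1.3 kcal/mol, and at least four in five of the counted corrections lie that near the median; such a margin covers the correction alone and says nothing of how accurate either reaction energy is. On this step, by the count of molecules alone, -48.6 kcal/mol plus 18.1 kcal/mol gives -30.5 kcal/mol, which lies 0.9 kcal/mol from the computed -29.6 kcal/mol: inside the count's margin of 2.1 kcal/mol. Worked with the class's median, -48.6 kcal/mol plus 17.8 kcal/mol comes to -30.8 kcal/mol, which lies 1.2 kcal/mol from the computed -29.6 kcal/mol, inside the class's margin of 1.3 kcal/mol; of the two the rule by the count of molecules lands nearer.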